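`O=[S:6]1(=O)[CH2:3][C:9](C(F)(F)F)=[CH:7][C@H:8]1c1ccccc1`

What sits at the reacting atoms? The sulfur S6 carries two oxygens and is bound in the ring to C3 and C8. C3 is a methylene carbon, and C8 carries a phenyl group. Next to C3 stands C9, which bears the trifluoromethyl group, and C9 is joined by a double bond to C7, the ring neighbour of C8. Drawn as a whole, the step is `O=[S:6]1(=O)[CH2:3][C:9](C(F)(F)F)=[CH:7][C@H:8]1c1ccccc1>>O=[S:6]=O.FC(F)(F)[C:9](=[CH2:3])/[CH:7]=[CH:8]/c1ccccc1`. As drawn, from left to right, this step is a cheletropic loss of sulfur dioxide from a 3-sulfolene to a diene.

What must change? C3-S6 and C8-S6 break. C9-C7 drops to a single bond, and C3-C9 and C7-C8 each rise to a double bond.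

What might the substituents do to that change? The forecaster reasoned that the phenyl group on C8 should stabilise the developing C7-C8 double bond. That group should also lower the barrier relative to the bare parent ring. The forecaster thought that the trifluoromethyl group on C9 would repel the sulfonyl oxygens. The forecaster argued that relief of this repulsion in the open diene should help both the barrier and the reaction energy. The forecaster concluded that conjugation with the phenyl ring should further favour the diene.

Any number needs its terms stated, and here the level is ωB97M-V/def2-TZVP//B3LYP-D3(BJ)/def2-SVP in the gas phase and the energies are given in electronic energy, unless something else is named; a barrier is counted from the reactant at its lowest located minimum.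

How high is the climb, then? The calculation gives a 30.4 kcal/mol barrier in electronic energy above the reactant at its lowest located minimum at ωB97M-V/def2-TZVP//B3LYP-D3(BJ)/def2-SVP in the gas phase. The blind forecast of 29.0 kcal/mol for the barrier in electronic energy above the reactant at its lowest located minimum at ωB97M-V/def2-TZVP//B3LYP-D3(BJ)/def2-SVP in the gas phase lies 1.4 kcal/mol under the calculated value and counts as a hit.

Does that figure depend on where the count begins? The reactant is one molecule, and the path has a minimum of its own at its reactant end. From that point the saddle stands at a 30.4 kcal/mol barrier in electronic energy above the minimum at the reactant end of the path at ωB97M-V/def2-TZVP//B3LYP-D3(BJ)/def2-SVP in the gas phase.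

What happens when the geometries stay and the method changes? With the saddle point and the minima on both sides kept as optimised at B3LYP-D3(BJ)/def2-SVP, the barrier in electronic energy above the reactant at its lowest located minimum in the gas phase comes to 16.3 kcal/mol at B3LYP-D3(BJ)/def2-SVP, 23.7 kcal/mol at PBE0-D3(BJ)/def2-SVP, 29.5 kcal/mol at ωB97X-D/def2-TZVP and 30.4 kcal/mol at ωB97M-V/def2-TZVP. How large are the shifts against the geometry's own method? In electronic energy in the gas phase, the change from B3LYP-D3(BJ)/def2-SVP to PBE0-D3(BJ)/def2-SVP//B3LYP-D3(BJ)/def2-SVP raises the barrier, counted from the reactant at its lowest located minimum, by 7.3 kcal/mol. Next, in electronic energy in the gas phase, the change from B3LYP-D3(BJ)/def2-SVP to ωB97X-D/def2-TZVP//B3LYP-D3(BJ)/def2-SVP raises the barrier, counted from the reactant at its lowest located minimum, by 13.2 kcal/mol.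

One question remains: where does the step lead? The step ends with a 9.8 kcal/mol reaction energy in electronic energy between the minima at the two ends of the path at ωB97M-V/def2-TZVP//B3LYP-D3(BJ)/def2-SVP in the gas phase. The same path also has a -2.9 kcal/mol reaction energy in electronic energy between the minima at the two ends of the path at B3LYP-D3(BJ)/def2-SVP in the gas phase. The step also has a 14.4 kcal/mol reaction energy in electronic energy between the separate, relaxed molecules of the two sides at ωB97M-V/def2-TZVP//B3LYP-D3(BJ)/def2-SVP in the gas phase. The blind forecast of 2.0 kcal/mol for the reaction energy in electronic energy between the separate, relaxed molecules of the two sides at ωB97M-V/def2-TZVP//B3LYP-D3(BJ)/def2-SVP in the gas phase lies 12.4 kcal/mol under the calculated value.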